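The drawing has to be read before anything else: `O=[C:8]=[C:9](Cl)Cl.CC(=O)N(C)[C:6]#[C:5]C(F)(F)F>>CC(=O)N(C)[C:6]1=[C:5](C(F)(F)F)[C:9](Cl)(Cl)[C:8]1=O`. In one molecule, C8 is bonded to oxygen by a double bond and to C9 by another, and C9 carries two chlorine atoms. In the other molecule, C6 and C5 are the two ends of a triple bond. C6 carries a nitrogen, and that nitrogen bears a methyl group and an acetyl group. C5 carries a trifluoromethyl group. Set the two sides against each other: C9-C5 forms and C8-C6 forms, so C5, C6, C8 and C9 make up a four-membered ring in the product. C9-C8 drops to a single bond. C6-C5, a triple bond on the left, stands as a double bond on the right.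

The step drawn here, read from left to right, is a [2+2] cycloaddition of a ketene with an alkyne to a cyclobutenone.

The drawing gives no energy. What has to be known is how high the saddle point lies, and at which level that height was taken. The saddle point and the minima on both sides were optimised at B3LYP-D3(BJ)/def2-SVP, and every other level named here is a single-point energy on those structures. Two questions stay open. How high is the barrier at the level of the geometry? And how far does the number differ at each of the other levels?

Energies are given in electronic energy at B3LYP-D3(BJ)/def2-SVP in the gas phase and a barrier is counted from the separated molecules, unless something else is named. The climb to the saddle point comes out as a barrier that comes to 14.1 kcal/mol in electronic energy above the separated molecules at B3LYP-D3(BJ)/def2-SVP in the gas phase.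

A sceptic asks for the other levels, one functional after another and one basis set after another. The calculation next offers a barrier that comes to 13.0 kcal/mol in electronic energy above the separated molecules at B3LYP-D3(BJ)/6-31G(d)//B3LYP-D3(BJ)/def2-SVP in the gas phase. With another functional there is a barrier that comes to 12.1 kcal/mol in electronic energy above the separated molecules at PBE0-D3(BJ)/def2-SVP//B3LYP-D3(BJ)/def2-SVP in the gas phase. Its partner in the other basis set is a barrier that comes to 15.2 kcal/mol in electronic energy above the separated molecules at PBE0-D3(BJ)/def2-TZVP//B3LYP-D3(BJ)/def2-SVP in the gas phase. The last level brings a barrier that comes to 22.5 kcal/mol in electronic energy above the separated molecules at ωB97X-D/def2-TZVP//B3LYP-D3(BJ)/def2-SVP in the gas phase.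

What about the far end of the path, in the same order of levels? The starting entry is a reaction energy that comes to -60.7 kcal/mol in electronic energy between the separate, relaxed molecules of the two sides at B3LYP-D3(BJ)/def2-SVP in the gas phase. Next comes a reaction energy that comes to -62.7 kcal/mol in electronic energy between the separate, relaxed molecules of the two sides at B3LYP-D3(BJ)/6-31G(d)//B3LYP-D3(BJ)/def2-SVP in the gas phase. The following level gives a reaction energy that comes to -69.1 kcal/mol in electronic energy between the separate, relaxed molecules of the two sides at PBE0-D3(BJ)/def2-SVP//B3LYP-D3(BJ)/def2-SVP in the gas phase. After it stands a reaction energy that comes to -60.5 kcal/mol in electronic energy between the separate, relaxed molecules of the two sides at PBE0-D3(BJ)/def2-TZVP//B3LYP-D3(BJ)/def2-SVP in the gas phase. The list closes with a reaction energy that comes to -55.9 kcal/mol in electronic energy between the separate, relaxed molecules of the two sides at ωB97X-D/def2-TZVP//B3LYP-D3(BJ)/def2-SVP in the gas phase.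

One thing is still missing: the size and direction of each difference in the barrier, counted against the level of the geometry. Taking the levels in the order used so far, set against B3LYP-D3(BJ)/def2-SVP, B3LYP-D3(BJ)/6-31G(d)//B3LYP-D3(BJ)/def2-SVP lowers the barrier, counted from the separated molecules, by 1.1 kcal/mol; both barriers are in electronic energy in the gas phase. Next, set against B3LYP-D3(BJ)/def2-SVP, PBE0-D3(BJ)/def2-SVP//B3LYP-D3(BJ)/def2-SVP lowers the barrier, counted from the separated molecules, by 2.0 kcal/mol; both barriers are in electronic energy in the gas phase. Then, set against B3LYP-D3(BJ)/def2-SVP, PBE0-D3(BJ)/def2-TZVP//B3LYP-D3(BJ)/def2-SVP raises the barrier, counted from the separated molecules, by 1.1 kcal/mol; both barriers are in electronic energy in the gas phase. Finally, set against B3LYP-D3(BJ)/def2-SVP, ωB97X-D/def2-TZVP//B3LYP-D3(BJ)/def2-SVP raises the barrier, counted from the separated molecules, by 8.4 kcal/mol; both barriers are in electronic energy in the gas phase.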